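`Clc1ccccc1C[S:9][O:8][CH2:7][C:2]#[CH:3]`

The bond C3-S9 has to be made and the bond C7-O8 has to be broken in the step `Clc1ccccc1C[S:9][O:8][CH2:7][C:2]#[CH:3]>>Clc1ccccc1C[S@@:9]([CH:3]=[C:2]=[CH2:7])=[O:8]`. The step drawn here, read from left to right, is a [2,3]-sigmatropic rearrangement of a propargylic sulfenate to an allenyl sulfoxide. In the reactant, S9 carries two single bonds, one to O8 and one to the methylene carbon of a benzyl group. The benzene ring of that group bears a chlorine on the carbon next to the one holding the methylene; neither the ring nor its chlorine has a bond on the list of changes. O8 links S9 to C7, a methylene carbon, and C7 is joined by a single bond to C2. C2 and C3 share the triple bond of a terminal alkyne, with C3 bearing one hydrogen and C2 bearing none. The chain S9, O8, C7, C2, C3 has five atoms, and the new bond C3-S9 joins its two ends. At the saddle point the reacting atoms form a ring of five atoms. Three further bonds change in order as drawn: C2-C7 rises to a double bond, O8-S9 rises to a double bond, and C3-C2, triple in the reactant, is a double bond in the product. The product holds an allene running through C3, C2 and C7, with C7 as its methylene end and C3 bearing one hydrogen and S9. S9 now bears C3, the benzyl group and a double bond to O8, and it is drawn with a defined configuration. Counted from the reactant at its lowest located minimum: electronic energies, gas phase, geometries from B3LYP-D3(BJ)/def2-SVP throughout. Between B3LYP-D3(BJ)/def2-SVP and B3LYP-D3(BJ)/def2-TZVP this step's barrier moves by -4.5 kcal/mol: from 20.5 kcal/mol to 16.0 kcal/mol. Its class, 65 steps computed alike, has a median of -5.2 kcal/mol for that change, with eight of ten from -6.0 kcal/mol to -4.3 kcal/mol: this step lies inside that span. What to allow for on a next step of this class computed alike: 0.9 kcal/mol around the barrier at B3LYP-D3(BJ)/def2-SVP with the class's median added, as in eight of ten or more of these steps. This step's own sum, 15.3 kcal/mol, misses its barrier at B3LYP-D3(BJ)/def2-TZVP by 0.7 kcal/mol: within the allowance; taken as it is, the barrier at B3LYP-D3(BJ)/def2-SVP misses that at B3LYP-D3(BJ)/def2-TZVP by 4.5 kcal/mol; this step is itself among the 65 steps counted.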